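`COC(=O)[N-:3][N+:8](C)=[CH2:7].N#CC[C:4]#[CH:6]>>COC(=O)[N:3]1[N:8](C)[CH2:7][CH:6]=[C:4]1CC#N`

`CCC(=O)[N-:3][N+:8](C)=[CH2:7].N#CC[C:4]#[CH:6]>>CCC(=O)[N:3]1[N:8](C)[CH2:7][CH:6]=[C:4]1CC#N`

The pair shown is made of two reactions of a single class: each time, from left to right as drawn, a 1,3-dipolar cycloaddition of an azomethine imine to an alkyne.

The methoxy member and the ethyl member share one partner and one reacting core. The partner is a terminal alkyne: C6 is its end carbon, bearing hydrogen, and C4 bears a cyanomethyl group. The other molecule on the left-hand side has a chain of three atoms, C7, N8 and N3. C7 is a methylene end doubly bonded to N8, N8 carries a methyl group and the formal positive charge, and N3 carries the formal negative charge and an acyl group. The right-hand side is one molecule, with a five-membered ring of N3, N8, C7, C6 and C4. It has two bonds that the left-hand side lacks: C7-C6 and N3-C4. None is broken outright: C7-N8 drops to a single bond, C6-C4, triple on the left, is double on the right, and both formal charges are gone. The changed group stands on the carbonyl carbon of the acyl group: methoxy in the one member, ethyl in the other. That carbonyl carbon is bonded to N3 on both sides, so the changed group stands one atom away from N3.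

Gas phase and electronic energy are common to the four reaction energies; the structures of reactants and products were optimised once, at B3LYP-D3(BJ)/def2-SVP, and both levels use them; a difference of 1.0 kcal/mol or less is too close to call; above that, the lower reaction energy is the more negative or less positive one; either member's reaction energy is a difference between the separate, relaxed molecules of the two sides: right-hand side less left-hand side.

The methoxy member has a reaction energy of -65.0 kcal/mol at B3LYP/def2-SVP, the ethyl member one of -60.9 kcal/mol; the difference comes to 4.1 kcal/mol, and the lower value belongs to the methoxy member.

For the reaction energy at B3LYP-D3(BJ)/def2-SVP the calculation returns -72.5 kcal/mol for the methoxy member and -69.3 kcal/mol for the ethyl member: a difference of 3.2 kcal/mol, and the methoxy member lies lower.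

On paper, the ethyl member's reaction forwards and the methoxy member's backwards add up to an exchange, whose energy is the ethyl member's reaction energy less the methoxy member's.

Putting B3LYP-D3(BJ)/def2-SVP in place of B3LYP/def2-SVP shifts the methoxy member's reaction energy by -7.5 kcal/mol and the ethyl member's by -8.4 kcal/mol: the difference goes from +4.1 kcal/mol to +3.2 kcal/mol, a change of 0.9 kcal/mol.

From 257 reactions of this class 263 pairs were formed and counted: the median shift of a reaction energy is 7.6 kcal/mol in size, the median change of a difference 0.6 kcal/mol; eight in ten differences change by 0.9 kcal/mol or less; a lower member can be named at B3LYP/def2-SVP in 214 pairs: at B3LYP-D3(BJ)/def2-SVP the same member is lower in 193, the other in none, and the call is too close in 21; the pairs counted for the class include this pair.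

For one more pair from the class, take the difference as it stands at B3LYP/def2-SVP and use that value at B3LYP-D3(BJ)/def2-SVP: eight pairs out of ten stay within 0.9 kcal/mol; the ranking is kept in 193 of 214 ranked pairs; a difference changes by 0.6 kcal/mol in the median, a reaction energy on its own shifts by 7.6 kcal/mol: at least twice as much; the 0.9 kcal/mol reflects how the differences scatter, not how accurate either level is.

In this pair the difference changes by 0.9 kcal/mol, within the rule's 0.9 kcal/mol; the methoxy member stays the lower member, at B3LYP/def2-SVP and at B3LYP-D3(BJ)/def2-SVP.

How often such an estimate holds was counted on some computed cases of the class; for further cases it may hold less often.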